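A: Start with the drawing. `N#C[C:8]1(C#N)[CH2:9][N:6]1c1c(F)c(F)c(F)c(F)c1F` is a three-membered ring of N6, C8 and C9. C8 bears two cyano groups, C9 is a methylene, and N6 bears a pentafluorophenyl group.

B: And the partner?

A: `N#C[C:8]1(C#N)[CH2:9][N:6]1c1cc(F)cc(F)c1` keeps the ring and both cyano groups and carries a 3,5-difluorophenyl group on N6. That is the one change.

B: Where does it sit relative to the reacting atoms?

A: Directly on N6, a reacting atom. C8-C9 breaks, and N6-C9 rises to a double bond. As drawn, the product has a positive charge on N6 and a negative charge on C8.

B: What did the forecaster make of that before any calculation?

A: The forecaster reasoned that the aryl ring should control how easily positive charge gathers on N6. The 3,5-difluorophenyl ring was expected to stay coplanar and donate into the forming iminium. The pentafluorophenyl ring should be a poor donor, and its two ortho fluorines should push it out of the plane of the forming iminium. The forecaster expected the 3,5-difluorophenyl member to have the lower barrier. It judged that the gap should be clear rather than marginal. Barriers are counted from the reactant at its lowest located minimum; unless something else is named they are given in electronic energy, in the gas phase, at ωB97M-V/def2-TZVP//B3LYP-D3(BJ)/def2-SVP. The blind forecast that the 3,5-difluorophenyl member would have the lower barrier holds: the barrier in electronic energy above the reactant at its lowest located minimum at ωB97M-V/def2-TZVP//B3LYP-D3(BJ)/def2-SVP in the gas phase for the pentafluorophenyl member, 38.5 kcal/mol, is higher than that for the 3,5-difluorophenyl member, 33.3 kcal/mol. On the size of the gap, the blind forecast of 4.0 kcal/mol for the gap by which the 3,5-difluorophenyl member would lie below the other, both barriers taken in electronic energy above the reactant at its lowest located minimum at ωB97M-V/def2-TZVP//B3LYP-D3(BJ)/def2-SVP in the gas phase, came out 1.2 kcal/mol too small, which counts as a hit.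

B: Put the two barriers side by side for me.

A: In the calculation, the barrier in electronic energy above the reactant at its lowest located minimum at ωB97M-V/def2-TZVP//B3LYP-D3(BJ)/def2-SVP in the gas phase of the 3,5-difluorophenyl member lies 5.2 kcal/mol below that of the pentafluorophenyl member.

B: Now the transition states. The change sits on N6, and the bond that breaks is C8-C9. What do the two saddle points show there?

A: Charges are IAO charges and bond orders are Wiberg bond orders in the IAO basis, at B3LYP-D3(BJ)/def2-SVP. For the breaking bond and its two ends, the two members are about the same in the C8-C9 distance, the charge on C8 and the charge on C9, all at the transition state.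

B: And where does each saddle point stand on its path?

A: The transition state of the pentafluorophenyl member is late, whereas the transition state of the 3,5-difluorophenyl member is central.

B: Where does each step end?

A: Each ends at the ring-opened form, with N6 doubly bonded to C9. The reaction energy in electronic energy between the separate, relaxed molecules of the two sides at ωB97M-V/def2-TZVP//B3LYP-D3(BJ)/def2-SVP in the gas phase for the 3,5-difluorophenyl member, 8.7 kcal/mol, is lower than that for the pentafluorophenyl member, 10.8 kcal/mol.

B: And at the level of the geometries?

A: There, the barrier in electronic energy above the reactant at its lowest located minimum at B3LYP-D3(BJ)/def2-SVP in the gas phase for the pentafluorophenyl member, 29.2 kcal/mol, is higher than that for the 3,5-difluorophenyl member, 24.9 kcal/mol.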